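A: Here are the structures as drawn: `C/[C:2](=[CH:5]/[C:6](C(F)(F)F)=[O:8])[O:9][C:3](=O)c1ccoc1>>C[C:2](/[CH:5]=[C:6](/C(F)(F)F)[O:8][C:3](=O)c1ccoc1)=[O:9]`. The forecaster reasoned that the ketone at C6 would be comparatively unstable next to the trifluoromethyl group. It expected the ketone of the product to be at ease beside the methyl group on C2.

B: What exactly moves between those two structures?

A: As drawn, from left to right, this step is a 1,5-shift of an acyl group between the two oxygens of an enol ester of a 1,3-dicarbonyl compound. The acyl group, whose carbon C3 carries the furan ring, sits on O9 in the reactant and on O8 in the product. O8-C3 forms and O9-C3 breaks. C2-O9 rises to a double bond and O8-C6 drops to a single bond. C6-C5 rises to a double bond and C5-C2 drops to a single bond.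

B: Where did the forecaster go from its view of the two ketones?

A: The forecaster concluded that the product should lie below the reactant. It inferred an early transition state from that gap.

B: And what did that mean for the two bonds on the acyl carbon?

A: The forecaster expected O9-C3 to be stretched only in part and O8-C3 to be still long. It reasoned that the trifluoromethyl group would weaken O8 as a nucleophile, and that this would keep O8-C3 long as well.

B: What height did it look for?

A: The forecaster reasoned that a shift with no base at hand would have to pay for partly breaking a strong acyl-oxygen bond. It judged that the weakened nucleophile would add to that cost. It thought that the reach within one molecule would ease the cost.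

B: Now the calculation. How high is the climb?

A: The level is ωB97M-V/def2-TZVP//B3LYP-D3(BJ)/def2-SVP in the gas phase and the energies are given in electronic energy, unless something else is named; a barrier is counted from the reactant at its lowest located minimum. For the overall step the calculation gives a -0.1 kcal/mol reaction energy in electronic energy between the separate, relaxed molecules of the two sides at ωB97M-V/def2-TZVP//B3LYP-D3(BJ)/def2-SVP in the gas phase. The climb comes out as a barrier of 19.2 kcal/mol in electronic energy above the reactant at its lowest located minimum at ωB97M-V/def2-TZVP//B3LYP-D3(BJ)/def2-SVP in the gas phase. The blind forecast of 27.0 kcal/mol for the barrier in electronic energy above the reactant at its lowest located minimum at ωB97M-V/def2-TZVP//B3LYP-D3(BJ)/def2-SVP in the gas phase lies 7.8 kcal/mol over the calculated value.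

B: Take the bond that is leaving. What are its lengths?

A: The optimised reactant has an O9-C3 distance of 1.39 Å at the reactant end of the path. The transition state has an O9-C3 distance of 1.78 Å at the transition state. The forecast of 1.70 Å for O9-C3 is 0.08 Å shorter than the calculated value and counts as a hit.

B: And the bond coming in?

A: The computed structure of the transition state shows an O8-C3 distance of 1.81 Å. The forecast of 2.00 Å for O8-C3 is 0.19 Å longer than the calculated value. O8-C3 at the transition state, 1.81 Å, and O9-C3, 1.78 Å, are about the same. The finished ester has an O8-C3 distance of 1.40 Å at the product end of the path.

B: What do the bond orders say about the acyl carbon and the backbone?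

A: The charges are IAO charges and the bond orders are of Wiberg's kind, in the IAO basis, at B3LYP-D3(BJ)/def2-SVP. The transition state carries an O8-C3 bond order of 0.41 at the transition state and an O9-C3 bond order of 0.44. Around C2 it has a C2-O9 bond order of 1.45 and a C5-C2 bond order of 1.30. Around C6 it has an O8-C6 bond order of 1.42 and a C6-C5 bond order of 1.40.

B: And the charges on the atoms that part company?

A: The reactant end has O9 with a charge of -0.33 e at the reactant end of the path, and the transition state has O9 with a charge of -0.38 e at the transition state. For the acyl carbon the reactant end has C3 with a charge of 0.52 e at the reactant end of the path, and the transition state has C3 with a charge of 0.54 e at the transition state.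

B: How far along is the whole shift at the top of the climb?

A: O8-C3 stands at 43% of its change in bond order, and O9-C3 stands at 54% of its change in bond order. The two forming and breaking bonds have made 49% of their change in bond order on average, with a synchronicity of 0.89 at the transition state. Along the path the bonds change in one stage. The blind forecast that the transition state would be early does not hold: the transition state is central.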